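On seeing `C=CC[N+:4](=[CH2:5])[O-:9].COB(OC)[C:2]#[CH:8]>>C=CC[N:4]1[CH2:5][C:2](B(OC)OC)=[CH:8][O:9]1`, the forecaster thought of C5 and O9 as the two ends of a dipole reaching across the triple bond. As drawn, from left to right, this step is a 1,3-dipolar cycloaddition of a nitrone to an alkyne. Partner A is `C=CC[N+:4](=[CH2:5])[O-:9]`, which bears N4, C5 and O9, and partner B is `[CH:8]#[C:2]B(OC)OC`, which bears C2 and C8.

I go through the drawing myself before anything else. N4 carries C5 by a double bond and O9 by a single bond. N4 bears the positive formal charge, O9 the negative one, and an allyl group hangs on N4. On the other side, C2 and C8 share the triple bond, and boron sits on C2 with its two methoxy groups. Two bonds must form: C5-C2 and O9-C8. C5-N4 drops to a single bond. C2-C8 ends up as a double bond. The product holds a five-membered ring. That much is certain from the drawing alone.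

Now the forecaster's line of thought. The forecaster mistook C5 for the more nucleophilic end of the dipole, which in a nitrone is the oxygen. It reasoned that the empty orbital on boron would pull density from the triple bond. The forecaster expected that pairing to make C5-C2 the shorter contact at the saddle point, with O9 nearing C8 more loosely. From those contacts set against product bonds, the forecaster concluded that the saddle point would be central. The forecaster judged that the boron group should help the climb. It reasoned that the bending of the alkyne and the lost conjugation of the nitrone should cost energy.

I put those expectations aside and turn to the calculation. The path runs in one stage, and I commit to a single saddle point with a single imaginary frequency of 415i cm-1.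

I take the carbon-carbon contact next. The optimised structure has C5-C2 at 2.28 Å at the transition state. The forecast of 2.20 Å for C5-C2 came out 0.08 Å too short, which counts as a hit.

Now the carbon-oxygen contact. Here I find O9-C8 at 1.92 Å. The forecast of 2.35 Å for O9-C8 came out 0.43 Å too long.

Where do these two bonds finish? The path closes with C5-C2 at 1.52 Å at the product end of the path and O9-C8 at 1.35 Å.

I need a yardstick for the next question: by bond order is meant the Wiberg bond order in the IAO basis, by charge the IAO charge, at B3LYP-D3(BJ)/def2-SVP. The saddle point carries a bond order of 0.31 for C5-C2 at the transition state and a bond order of 0.43 for O9-C8. In the old framework I note a bond order of 1.42 for C5-N4, a bond order of 2.40 for C2-C8 and a bond order of 1.18 for N4-O9. C5-C2 has made 30% of its change in bond order, and O9-C8 has made 37% of its change in bond order. On average the two forming bonds stand at 34% of their change in bond order. The blind forecast that the transition state would be central does not hold: the saddle point is early.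

What about electrons crossing between the molecules? Partner A has given up 0.08 e of charge at the transition state, and partner B has taken up 0.08 e of charge at the transition state. The orbitals come next, and I write them down: the gap from the HOMO of partner B to the LUMO of partner A at B3LYP-D3(BJ)/def2-SVP, 6.9 eV, is larger than the gap from the HOMO of partner A to the LUMO of partner B at B3LYP-D3(BJ)/def2-SVP, 5.7 eV.

Energy is all that remains. The level is ωB97M-V/def2-TZVP//B3LYP-D3(BJ)/def2-SVP in the gas phase, the energies are given in free energy (harmonic, 1 atm) and a barrier is counted from the complex of the two partners, unless something else is named. I begin with the cost of shape against the gain of contact. The 14.3 kcal/mol of electronic energy to distort partner A, the 8.3 kcal/mol of electronic energy to distort partner B and the electronic interaction energy of -17.4 kcal/mol between them add up to the barrier of 5.2 kcal/mol in electronic energy above the separated molecules at B3LYP-D3(BJ)/def2-SVP in the gas phase.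

For the step as a whole I note a reaction energy that comes to -37.0 kcal/mol between the minima at the two ends of the path, in free energy (harmonic, 1 atm) at ωB97M-V/def2-TZVP//B3LYP-D3(BJ)/def2-SVP in the gas phase.

The climb I set out to find stands as a barrier of 17.5 kcal/mol above the complex of the two partners, in free energy (harmonic, 1 atm) at ωB97M-V/def2-TZVP//B3LYP-D3(BJ)/def2-SVP in the gas phase. The blind forecast of 22.0 kcal/mol for the barrier in free energy (harmonic, 1 atm) above the complex of the two partners at ωB97M-V/def2-TZVP//B3LYP-D3(BJ)/def2-SVP in the gas phase came out 4.5 kcal/mol too high.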